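In `COC(=O)[C:5](C#N)=[N+:4]=[N-:1]` the diazo carbon C5 carries a methyl ester group and a cyano group and bears no hydrogen. C5 is joined to the central nitrogen N4, which has a formal positive charge, and N4 is joined to the terminal nitrogen N1, which has a formal negative charge. In `Br[C:8]#[CH:2]` the two alkyne carbons differ: C8 bears the bromine and C2 bears the hydrogen. The atoms C5, N4 and N1 form a chain with a carbon at one end and a nitrogen at the other, and the alkyne offers two carbons that can close this chain into a ring. The product as drawn is `COC(=O)[C@@:5]1(C#N)[N:4]=[N:1][C:8](Br)=[CH:2]1`. Its ring has five members, and read around the ring they are C5, N4, N1, C8 and C2. Both nitrogens stay in the molecule, and the drawn product carries no formal charges. C5 is bonded to the hydrogen-bearing C2, and N1 is bonded to the bromine-bearing C8, so the bromine stands next to N1 in the ring. C5-C2 and N1-C8 are the two new bonds, and both form in the same step. C5 keeps its ester and cyano groups and now has four different groups around it: these two, N4 and C2. The ring as drawn holds two double bonds, one between the two nitrogens and one between C2 and C8. At the saddle point the reacting atoms form a ring of five atoms, and the ester carbonyl group is s-trans to the reacting C5-N4 double bond. What remains is the height of this saddle point.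

No structure was relaxed in a solvent: each number there rests on single points at the gas-phase geometries and is set against the gas phase; energies are electronic, at B3LYP-D3(BJ)/def2-SVP, the barrier counted from the complex of the two partners; 0.5 kcal/mol or less counts as about the same. For this cycloaddition the calculation finds a barrier of 23.1 kcal/mol in the gas phase. The conductor-like model raises the barrier by 1.4 kcal/mol in acetonitrile and raises it by 0.7 kcal/mol in toluene. SMD raises the barrier by 0.4 kcal/mol in acetonitrile and leaves it unchanged to the tenth of a kcal/mol in toluene: both count as about the same as in the gas phase. For acetonitrile SMD leaves the barrier 1.0 kcal/mol below the conductor-like model's, the larger of the two gaps between the models. By charge is meant the IAO charge. As drawn, the labelled atoms are the diazo carbon C5, the nitrogens N4 and N1 and the alkyne carbons C2 and C8: at them C5-C2 and N1-C8 form, C5-N4 drops to a single bond and C2-C8 drops to a double bond. The labelled atoms bear 0.23 e less charge, whatever its sign, at the transition state than at the reactant end of the path. Take 100 steps computed alike whose labelled atoms bear over 0.10 e less charge, signs aside, at the transition state: acetonitrile in the conductor-like model lowers the barrier in 31 of them, leaves it about the same in 37 and raises it in 32; this step is among the 32 with the higher barrier; in SMD acetonitrile leaves this step's barrier about the same.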